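Notes to self on the enol plus formamide fork. Read the drawings before anything else. The enol `C/[CH:9]=[CH:7]\O` has a double bond C7-C9; C7 bears the hydroxyl group and C9 bears the methyl group. Formamide `N[CH:4]=[O:5]` has C4 bonded to the amino group, to H4 and, by a double bond, to O5.

Four ways of joining the two are told. In channel 1, C9-H4 forms, C7-O5 forms and C4-H4 breaks; the reacting atoms make a ring of five, and the product `C[CH2:9][CH:7](O)[O:5][C-:4]=[NH2+]` is drawn with a negative formal charge on C4 and a positive one on nitrogen. In channel 4, C7-C4 forms and C9-O5 forms, giving the four-membered ring `C[CH:9]1[O:5][CH:4](N)[CH:7]1O`. In channel 3, C9-H4 forms, C7-C4 forms and C4-H4 breaks, giving the open chain `C[CH2:9][CH:7](O)[C:4](N)=O`. In channel 2, C9-C4 forms and C7-O5 forms, giving the other four-membered ring `C[C@@H]1[C@H](N)O[C@@H]1O`. Channels 4, 3 and 2 each have a ring of four reacting atoms at the saddle point.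

What would one expect from the structures alone? The forecaster reasoned that the hydroxyl group pushes electron density onto C9, and that C4 is the electrophilic partner. It reasoned that channel 2 pairs these ends and should therefore have the smallest barrier. The forecaster thought that channel 3 would come second, since it expected an unstrained open-chain product and help from C9 in taking up H4. The forecaster judged that the pairing of ends in channel 4 is mismatched and that its barrier should come third. The forecaster argued that the charge-separated product of channel 1 has no stabilisation, so its barrier should be the largest; that premise is mistaken, since the drawing is a resonance form of a carbene stabilised by π donation from the adjacent nitrogen and oxygen.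

Conventions next: bond orders are Wiberg bond orders in the IAO basis and charges are IAO charges, at B3LYP-D3(BJ)/def2-SVP on the data set's geometries. For channel 1 the calculation gives that C9-H4 has made 65% of its change in bond order at the transition state of channel 1, and C7-O5 has made 37% of its change in bond order. On these two: C9-H4 is further along than C7-O5 at the transition state of channel 1. For channel 4 the calculation gives that C7-C4 has made 49% of its change in bond order at the transition state of channel 4, and C9-O5 has made 39% of its change in bond order. For channel 3 the calculation gives that C7-C4 has made 74% of its change in bond order at the transition state of channel 3, and C9-H4 has made 26% of its change in bond order. For channel 2 the calculation gives that C9-C4 has made 53% of its change in bond order at the transition state of channel 2, and C7-O5 has made 34% of its change in bond order. The charges there, as calculated, show C9 with a charge of -0.27 e and C4 with a charge of 0.30 e. Across the set, the transition state is central in all four channels.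

Now the energies, with the convention stated once: unless something else is named, an energy here is an electronic energy at B3LYP-D3/TZVP in the gas phase, and a barrier is counted from the separate reactants, each as the data set optimised it on its own. The energies are the RGD1 data set's own, at B3LYP-D3/TZVP; the set assigned each saddle point to its reaction with a trained classifier and reports no path followed from any of them at a DFT level; bond orders and charges are ours, at B3LYP-D3(BJ)/def2-SVP on the data set's geometries. On the ranking of the four barriers: the blind forecast that the barriers would rise in the order channel 2, channel 3, channel 4 and channel 1 does not hold: in rising order of the barrier in electronic energy at B3LYP-D3/TZVP in the gas phase (above the separate reactants, each as the data set optimised it on its own): channel 1, 44.5 kcal/mol; channel 2, 49.4 kcal/mol; channel 4, 61.4 kcal/mol; channel 3, 68.9 kcal/mol. For the two ring sizes side by side, the calculation gives that the barrier in electronic energy at B3LYP-D3/TZVP in the gas phase (above the separate reactants, each as the data set optimised it on its own) of channel 2 lies 4.9 kcal/mol above that of channel 1. No winner is named among these channels: the data set holds further channels from this reactant that are not told here.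

Does the reaction energy go along with the barrier here? Among the four channels, in five of the six pairs that differ in both, the lower barrier in electronic energy at B3LYP-D3/TZVP in the gas phase goes with the higher reaction energy, in the other one with the lower.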